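Let us put the reaction on the board as drawn: `C[N:2]([CH2:7][CH:4]=[CH2:1])[C:6](c1ccco1)=[CH2:9]>>C/[N:2]=[C:6](\c1ccco1)[CH2:9][CH2:1][CH:4]=[CH2:7]`. Of the three carbons of the allyl group, is the middle one most negative at the transition state, of the three places?

On the left we have a tertiary enamine: the nitrogen bears a methyl group, an allyl group and a vinylidene carbon that also holds a furan ring. On the right stands an imine with a butenyl chain. C9-C1 forms and N2-C7 breaks.

Reactant end of the path, transition state, product end: in that order, the labelled atoms' IAO charges, at B3LYP-D3(BJ)/def2-SVP, in e: C9 -0.30, -0.28, -0.25; C6 0.09, 0.09, 0.15; N2 -0.24, -0.21, -0.28; C7 -0.13, -0.16, -0.30; C4 -0.12, -0.23, -0.11; C1 -0.29, -0.22, -0.23.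

C4 is the central carbon of the allyl group, flanked by the methylene on nitrogen and by the terminal methylene, and of the three places it is at the transition state that C4 is most negative: by 0.11 e against the reactant end of the path, by 0.12 e against the product end.

Bond by bond, the Wiberg order (IAO basis, at B3LYP-D3(BJ)/def2-SVP) at the reactant end of the path, the transition state, the product end: C9-C1 0.00, 0.58, 0.99; N2-C7 0.98, 0.75, 0.00; C6-N2 1.03, 1.29, 1.82; C7-C4 1.03, 1.22, 1.97; C9-C6 1.82, 1.29, 0.99; C4-C1 1.97, 1.39, 1.03.

C9-C1 links the methylene end of the enamine with the allyl terminus, and N2-C7 holds the allyl group on nitrogen; in the chair-shaped ring of six reacting atoms, of the bonds that form or break, C9-C1, which forms, has come furthest at the transition state, 59% of its change in bond order, and N2-C7, which breaks, least, 24%.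

Over the bonds that form or break (C9-C1 and N2-C7), and not over those that only change their order, the synchronicity at the transition state comes to 0.57; at 1 all of them would have gone through the same share of their change in bond order.

The Wiberg orders of an atom's own changing bonds, summed at the reactant end of the path, then at the transition state, then at the product end: C4 (C7-C4 and C4-C1): 3.00, 2.61, 3.00, with its lowest value at the transition state.

Where a labelled atom with two or more changing bonds is more negative at the transition state than at either end of the path, the sum of these bonds' orders is lowest at the transition state, by 0.10 or more against both ends, in 95 of every 100 such atoms in the steps computed for this set as this one was, neither lowest nor highest by that much in 5, and highest in 0; C4 belongs to the 95 with the lowest sum at the transition state.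

For the passage of the allyl group from nitrogen to carbon the calculation gives a 41.5 kcal/mol barrier in electronic energy above the reactant at its lowest located minimum at ωB97M-V/def2-TZVP//B3LYP-D3(BJ)/def2-SVP in the gas phase.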